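Here is the problem as it is set. We are given `C/[C:6]([O:4][C:2](C)(C)C)=[N:3]\O>>C[C:6](=[O:4])[N:3](O)[C:2](C)(C)C`, in which a tert-butyl group changes its place of attachment within one molecule. How high is the barrier, and which of the two bonds at the migrating carbon, C2-O4 or C2-N3, is further along at the transition state? The convention for the answer: unless something else is named, an energy here is an electronic energy at B3LYP-D3/TZVP in the gas phase, and a barrier is counted from the reactant as the data set optimised it on its own. The RGD1 data set reports no path followed from this saddle point at a DFT level; it assigned the saddle point to this reaction with a trained classifier; the energies, at B3LYP-D3/TZVP, are the set's own, and the bond orders and charges are ours, at B3LYP-D3(BJ)/def2-SVP on the set's geometries. The data set lists this step in the opposite direction: the side told here as the reactant is the one that it lists as the product, and the barrier told here is counted from the data set's own energies of the saddle point and of that side.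

Let us read the drawings. In the reactant `C/[C:6](=[N:3]\O)[O:4][C:2](C)(C)C`, C6 carries a methyl group, a double bond to N3 and a single bond to O4. N3 bears a hydroxyl group, and O4 bears the quaternary carbon C2 with its three methyl groups. In the product `C[C:6](=[O:4])[N:3](O)[C:2](C)(C)C`, C2 sits on N3. So C2-O4 breaks and C2-N3 forms. As drawn, C6-O4 rises to a double bond and C6-N3 drops to a single bond. The atoms C2, O4, C6 and N3 make up a ring of four atoms at the saddle point, and the product side is one molecule.

What kind of transition state is this? The forecaster reasoned that a shift of a saturated carbon within a four-membered ring should be costly. It thought that the three methyl groups on C2 would stabilise positive charge at the migrating carbon. The forecaster pictured a flattened cation-like tert-butyl group sitting between the oxygen and the nitrogen of an anion-like partner. It reasoned that this ionic character would keep the barrier within reach, and that both partial bonds would be stretched. The forecaster expected the new bond to nitrogen to be the longer of the two, since it judged nitrogen to be the more distant partner.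

Now we ask the calculation about the geometry. The saddle point shows C2-O4 at 2.39 Å and C2-N3 at 2.45 Å at the transition state. On the breaking bond: the forecast of 2.05 Å for C2-O4 is 0.34 Å shorter than the calculated value. On the forming bond: the forecast of 2.15 Å for C2-N3 is 0.30 Å shorter than the calculated value.

Next we ask how much bonding is left at these distances. A word on definitions: bond orders are Wiberg bond orders in the IAO basis and charges are IAO charges, at B3LYP-D3(BJ)/def2-SVP on the data set's geometries. The calculation gives C2-O4 with a bond order of 0.26 at the transition state and C2-N3 with a bond order of 0.24. On how far each has come: C2-O4 has made 71% of its change in bond order, and C2-N3 has made 25% of its change in bond order. That answers the second part of the problem: at the transition state, C2-N3 is less advanced than C2-O4. For the pair as a whole, on average the two forming and breaking bonds stand at 48% of their change in bond order at the transition state, and the transition state is central.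

What about the backbone between the two heteroatoms? There the calculation gives C6-N3 with a bond order of 1.49 at the transition state and C6-O4 with a bond order of 1.41.

The question of charge on the migrating group comes next. The calculation puts 0.28 e on C2, with -0.26 e on N3 and -0.52 e on O4.

Finally the energies. For the climb the calculation gives a barrier in electronic energy at B3LYP-D3/TZVP in the gas phase (above the reactant as the data set optimised it on its own) that comes to 48.6 kcal/mol. On the barrier: the blind forecast of 40.0 kcal/mol for the barrier in electronic energy at B3LYP-D3/TZVP in the gas phase (above the reactant as the data set optimised it on its own) lies 8.6 kcal/mol under the calculated value. Between the two sides the calculation gives a -9.3 kcal/mol reaction energy in electronic energy at B3LYP-D3/TZVP in the gas phase (between the molecules of the two sides, each as the data set optimised it on its own). For the way back it gives a 57.9 kcal/mol reverse barrier in electronic energy at B3LYP-D3/TZVP in the gas phase (above the product as the data set optimised it on its own).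

In short: a barrier of 48.6 kcal/mol in electronic energy at B3LYP-D3/TZVP in the gas phase (above the reactant as the data set optimised it on its own); C2-O4 further along than C2-N3 at the transition state.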